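What could the forecaster see? It could see the structures and the bonds that change. What could it not see? Any energy, any distance, any bond order from the calculation. I start where it started, with the drawing.

The step as drawn: `FC(F)(F)O/[C:4](=[CH:7]\COC[CH:2]=[CH2:3])[CH:8]=[CH2:9]>>FC(F)(F)O[C:4]1=[CH:8][CH2:9][CH2:3][C@H:2]2COC[C@H:7]21`

I read it atom by atom. C4 carries the trifluoromethoxy group. C4 is double-bonded to C7 and single-bonded to C8, and C8 is double-bonded to C9. That gives a chain of four carbons with two double bonds. C2 and C3 make a separate double bond at the end of the allyl ether arm. A tether of three atoms, carbon, oxygen and carbon, links C7 to C2.

Now the changes. Two bonds form: C7-C2 and C9-C3. C4-C8 rises to a double bond. C7-C4 and C8-C9 each drop to a single bond, and C2-C3 drops to a single bond as well. The product holds a six-membered carbocycle fused to a five-membered ring with oxygen in it. That settles the drawing.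

The step drawn here, read from left to right, is an intramolecular Diels-Alder reaction.

Next, the forecast. The forecaster reasoned that the trifluoromethoxy group would pull electrons from the diene. It expected no strong donor-acceptor pairing with a simple alkene. The forecaster thought the tether's entropy advantage would be the main help. It concluded that the barrier would be that of an unactivated step. The forecaster reasoned that the tether would keep C7 and C2 close. C7-C2 should then be the tighter contact at the transition state. C9-C3 should be the looser one, since its two end carbons would have to swing round. The forecaster judged that the transition state would be central, neither very early nor very late.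

I take the height of the step now, then the lengths, then the bond orders. Unless the sentence names something else, read every energy as free energy (low modes after Grimme, 1 atm) at PBE0-D3(BJ)/def2-SVP on geometries from B3LYP-D3(BJ)/def2-SVP in the gas phase and every barrier as measured from the minimum at the reactant end of the path.

The calculation gives a barrier that comes to 18.6 kcal/mol in free energy (low modes after Grimme, 1 atm) above the minimum at the reactant end of the path at PBE0-D3(BJ)/def2-SVP//B3LYP-D3(BJ)/def2-SVP in the gas phase. The blind forecast of 27.0 kcal/mol for the barrier in free energy (low modes after Grimme, 1 atm) above the minimum at the reactant end of the path at PBE0-D3(BJ)/def2-SVP//B3LYP-D3(BJ)/def2-SVP in the gas phase turned out 8.4 kcal/mol too high.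

Across the whole step I get a reaction energy of -46.3 kcal/mol in free energy (low modes after Grimme, 1 atm) between the minima at the two ends of the path at PBE0-D3(BJ)/def2-SVP//B3LYP-D3(BJ)/def2-SVP in the gas phase.

On to the geometry. The transition state is cis.

I take C7-C2 now. The optimised structure has a C7-C2 distance of 2.32 Å at the transition state. The forecast of 2.15 Å for C7-C2 turned out 0.17 Å too short.

Then C9-C3. The saddle point shows a C9-C3 distance of 2.21 Å. The forecast of 2.35 Å for C9-C3 turned out 0.14 Å too long, which counts as a hit. The guess that C7-C2 would be the tighter contact does not hold: C9-C3 is the shorter of the two.

Those are the two contacts. Now I turn to the bonds themselves. The bond orders are of Wiberg's kind, in the IAO basis and the charges are IAO charges, at B3LYP-D3(BJ)/def2-SVP.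

The new bonds appear as C7-C2 with a bond order of 0.30 at the transition state and C9-C3 with a bond order of 0.39. In the four-carbon chain I read C4-C8 with a bond order of 1.34, C7-C4 with a bond order of 1.47 and C8-C9 with a bond order of 1.50. The old alkene has C2-C3 with a bond order of 1.54.

What does the path look like? Along the path the bonds change in one stage. The saddle point has a synchronicity of 0.89 at the transition state.

How far have the new bonds come? C7-C2 has covered 30% of the way to its product bond order at the transition state. C9-C3 has covered 38% of the way to its product bond order. On average the two forming bonds stand at 34% of their change in bond order.

The blind forecast that the transition state would be central does not hold: this is an early transition state. For steps of this kind the more reliable ωB97M-V/def2-TZVP puts the barrier about 7 kcal/mol higher than PBE0-D3(BJ)/def2-SVP does. For steps of this kind ωB97M-V/def2-TZVP puts the reaction energy about 6 kcal/mol higher than PBE0-D3(BJ)/def2-SVP does, which would make it about -40 kcal/mol in free energy for this step.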